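`COC(=O)CC[C@@H:8]([CH2:6]C)[O:1][C:2](SC)=[S:3]`

Both reactions share the same working end. C8 is a secondary carbon that carries an ethyl group and the oxygen O1 of a methyl dithiocarbonate. C6 is the methylene of that ethyl group, and H6 is one of its hydrogens. C2 is bonded to O1, to the sulfur of the thiomethyl group, and by a double bond to S3. Here is the reaction as drawn for the first member: `COC(=O)CC[C@@H:8]([CH2:6]C)[O:1][C:2](SC)=[S:3]>>COC(=O)CC/[CH:8]=[CH:6]\C.CS[C:2](=[O:1])[SH:3]`. H6-S3 forms, H6-C6 breaks and C8-O1 breaks. C6-C8 rises to a double bond, O1-C2 rises to a double bond, and C2-S3 drops to a single bond. At the transition state the reacting atoms S3, C2, O1, C8, C6 and H6 form a ring of six atoms.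

The difference lies on the other side of C8, which also carries a methylene in both molecules. In `C[CH2:6][C@H:8](CCC(=O)OC)[O:1][C:2](=[S:3])SC` that methylene bears the (methoxycarbonyl)methyl group. In `CCOC(=O)C[C@@H:8]([CH2:6]C)[O:1][C:2](=[S:3])SC` it bears the ethoxycarbonyl group. This methylene takes part in none of the bond changes, so the varied group sits on no reacting atom and on no atom next to the ring's hydrogen or sulfur; one atom separates it from C8.

Does a change out there reach the barrier? Does it alter how far each bond has come at the transition state? Does it touch the sulfur that takes up H6?

For the energies, what follows is electronic energy at ωB97M-V/def2-TZVP on geometries from B3LYP-D3(BJ)/def2-SVP in the gas phase, with each barrier counted from the reactant at its lowest located minimum, wherever nothing else is named. In the calculation, going from the (methoxycarbonyl)methyl member to the ethoxycarbonyl member raises the barrier in electronic energy above the reactant at its lowest located minimum at ωB97M-V/def2-TZVP//B3LYP-D3(BJ)/def2-SVP in the gas phase by 1.1 kcal/mol, from 41.1 kcal/mol to 42.2 kcal/mol. A second pair of figures comes next. One is a barrier for the (methoxycarbonyl)methyl member of 36.3 kcal/mol in electronic energy above the reactant at its lowest located minimum at B3LYP-D3(BJ)/def2-SVP in the gas phase. The other is a barrier for the ethoxycarbonyl member of 37.3 kcal/mol in electronic energy above the reactant at its lowest located minimum at B3LYP-D3(BJ)/def2-SVP in the gas phase.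

Now the transition states. Bond orders are Wiberg bond orders in the IAO basis and charges are IAO charges, at B3LYP-D3(BJ)/def2-SVP. The varied group stands one atom from C8, and the bond to ask about is C8-O1, set beside the two bonds of the moving hydrogen. The computed structures put it this way for the first member: at the transition state of the (methoxycarbonyl)methyl member, C8-O1 is further along than H6-S3, and at the transition state of the (methoxycarbonyl)methyl member, H6-C6 is less advanced than C8-O1. For the second member, at the transition state of the ethoxycarbonyl member, H6-S3 is less advanced than C8-O1, and at the transition state of the ethoxycarbonyl member, C8-O1 is further along than H6-C6.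

Next come the wider measures of the reacting atoms. The two members are about the same in the mean share of their change in bond order that the three forming and breaking bonds have made, the charge on H6, the charge on C6, the charge on C8, the charge on O1 and the synchronicity, all at the transition state. The transition state is central in both members. As for where the step ends, the reaction energy in electronic energy between the separate, relaxed molecules of the two sides at ωB97M-V/def2-TZVP//B3LYP-D3(BJ)/def2-SVP in the gas phase for the (methoxycarbonyl)methyl member, 15.6 kcal/mol, and that for the ethoxycarbonyl member, 16.3 kcal/mol, are about the same.

One reacting atom remains: S3, the sulfur that receives H6. The charge on S3 at the transition state of the (methoxycarbonyl)methyl member, -0.24 e, is more negative than that at the transition state of the ethoxycarbonyl member, -0.20 e.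

Does the barrier go along with the charge on S3 here?

In this pair the lower barrier in electronic energy above the reactant at its lowest located minimum at ωB97M-V/def2-TZVP//B3LYP-D3(BJ)/def2-SVP in the gas phase goes with the more negative charge on S3 at the transition state.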